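The problem as it is set. Given the step `C[NH:3][C:9](=O)[C:8](O)(O)O>>O[CH:8](O)O.C[N:3]=[C:9]=O`, how high is the barrier, and how long are C8-H3, N3-H3 and C8-C9 at the transition state? The convention comes with it: unless something else is named, an energy here is an electronic energy at B3LYP-D3/TZVP in the gas phase, and a barrier is counted from the reactant as the data set optimised it on its own. The RGD1 data set gives the energies, at B3LYP-D3/TZVP; ours, on the set's geometries, are the bond orders and charges, at B3LYP-D3(BJ)/def2-SVP; the set assigned the saddle point to this reaction with a trained classifier, and it reports no path followed from it at a DFT level.

I read the structures. The reactant `C[NH:3][C:9](=O)[C:8](O)(O)O` has a methyl group and H3 on N3. N3 is bonded to the carbonyl carbon C9. C9 is bonded to C8, and C8 carries three hydroxyl groups. On the product side I see two molecules, `O[CH:8](O)O` and `C[N:3]=[C:9]=O`. In one of them C8 keeps its three hydroxyl groups and bears the former H3. In the other N3 and C9 sit in a cumulated unit with the oxygen.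

I list the bonds. C8-H3 forms. N3-H3 breaks. C8-C9 breaks. N3-C9 rises to a double bond. The reacting atoms are N3, H3, C8 and C9, so the transition state is a ring of four atoms. I commit to that.

How high should this be, judged from the structures alone? The forecaster reasoned that a four-membered ring with a hydrogen poorly bonded to both partners would be costly. It thought that the hydroxyl lone pairs would help C8 accept the hydrogen and would weaken the bond to the carbonyl carbon. It reasoned that the amide nitrogen would be well prepared for the cumulated unit, and that this would moderate the cost. For the geometry the forecaster expected the breaking carbon-carbon bond to be well extended. The forming bond to hydrogen was expected at a roughly half-formed length.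

I turn to the energy. The calculation gives a barrier of 91.0 kcal/mol in electronic energy at B3LYP-D3/TZVP in the gas phase (above the reactant as the data set optimised it on its own). On the height: the blind forecast of 56.0 kcal/mol for the barrier in electronic energy at B3LYP-D3/TZVP in the gas phase (above the reactant as the data set optimised it on its own) came out 35.0 kcal/mol too low. For the two sides the calculation gives a reaction energy in electronic energy at B3LYP-D3/TZVP in the gas phase (between the molecules of the two sides, each as the data set optimised it on its own) that comes to 19.0 kcal/mol. For the back reaction it gives a 72.0 kcal/mol reverse barrier in electronic energy at B3LYP-D3/TZVP in the gas phase (above the separate products, each as the data set optimised it on its own).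

I turn to the ring. The calculation puts the three distances at 1.46 Å for C8-H3 and 1.28 Å for N3-H3 and 2.17 Å for C8-C9 at the transition state. On the forming bond: the forecast of 1.45 Å for C8-H3 came out 0.01 Å too short, which counts as a hit. On the breaking carbon-carbon bond: the forecast of 2.05 Å for C8-C9 came out 0.12 Å too short, which counts as a hit.

How far has each bond changed at the saddle point? I need a definition for that: by bond order is meant the Wiberg bond order in the IAO basis, by charge the IAO charge, at B3LYP-D3(BJ)/def2-SVP on the data set's geometries. By that count, C8-H3 has made 31% of its change in bond order at the transition state, and N3-H3 has made 56% of its change in bond order. For the carbon-carbon bond, C8-C9 has made 68% of its change in bond order. I set the forming bond beside each breaking one: at the transition state, C8-H3 is less advanced than N3-H3, and at the transition state, C8-H3 is less advanced than C8-C9. The fourth bond of the ring appears in the calculation as N3-C9 with a bond order of 1.55 at the transition state. On the whole picture: the three forming and breaking bonds have made 52% of their change in bond order on average, and the transition state is central.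

What does the hydrogen look like between its two partners? The calculation gives a charge of 0.30 e on H3 at the transition state, next to a charge of -0.37 e on N3 and a charge of 0.35 e on C8.

The answer: a barrier of 91.0 kcal/mol in electronic energy at B3LYP-D3/TZVP in the gas phase (above the reactant as the data set optimised it on its own); C8-H3 at 1.46 Å and N3-H3 at 1.28 Å and C8-C9 at 2.17 Å at the transition state.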